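The forecaster could see the structures, the bonds that change, the level and the medium, and it could see no number of the calculation. The step in question is this one: `C1CC1[N+:1](=[CH2:8])[O-:9].C[C:7](C=O)=[CH2:5]>>C[C@@:7]1(C=O)[O:9][N:1](C2CC2)[CH2:8][CH2:5]1`.

The step drawn here, read from left to right, is a 1,3-dipolar cycloaddition of a nitrone to an alkene. Partner A is `[CH2:8]=[N+:1]([O-:9])C1CC1`, which bears N1, C8 and O9, and partner B is `[CH2:5]=[C:7](C)C=O`, which bears C5 and C7.

Reading the drawing is bench work. C8 and C5 are both methylene ends, N1 carries the cyclopropyl group, and C7 carries a methyl group and the formyl group. C8-C5 forms and O9-C7 forms, so the product has a five-membered ring made of N1, O9, C7, C5 and C8. C8-N1 drops to a single bond, and C5-C7 drops to a single bond.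

The forecaster reasoned that the unsubstituted C8 would be small, and mistook it for a strongly nucleophilic end, though the nucleophilic end of a nitrone is the oxygen. It reasoned that the conjugated aldehyde group would make the alkene electron-poor. It thought that the accepting orbital would have its largest coefficient on the terminal carbon C5. The forecaster expected C8 to engage C5 first and most strongly. It expected O9-C7 to lag and to stay distinctly longer at the transition state because that bond forms to a substituted carbon. The forecaster guessed a length for each of the two forming bonds. It reasoned that the two substituents on C7 would raise the barrier. It expected the unsubstituted C8 to offset that, and it guessed a free-energy figure counted from the complex of the two partners. The forecaster pictured a central transition state, since the ring closure would be strongly exothermic and would arrive with one bond well developed and the other still long.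

Now for the calculation. The optimised transition state has a single imaginary frequency of 348i cm-1, and the path has a single stage.

Take the carbon end of the new ring. The optimised structure has a C8-C5 distance of 2.07 Å at the transition state. The forecast of 2.15 Å for C8-C5 came out 0.08 Å too long, which counts as a hit. For scale, the calculation also has a C8-C5 distance of 1.55 Å at the product end of the path.

The oxygen end comes next, with an O9-C7 distance of 2.37 Å at the transition state. The forecast of 2.35 Å for O9-C7 came out 0.02 Å too short, which counts as a hit. The matching figure here is an O9-C7 distance of 1.45 Å at the product end of the path.

Distances alone leave the state of the bonding open. By bond order is meant the Wiberg bond order in the IAO basis, by charge the IAO charge, at B3LYP-D3(BJ)/def2-SVP. The two new bonds show a bond order of 0.45 for C8-C5 at the transition state and a bond order of 0.19 for O9-C7. The bonds inside the old frameworks stand at a bond order of 1.33 for C8-N1, a bond order of 1.45 for C5-C7 and a bond order of 1.28 for N1-O9. C8-C5 has covered 46% of the way to its product bond order, and O9-C7 has covered 21% of the way to its product bond order. On average the two forming bonds stand at 33% of their change in bond order. The blind forecast that the transition state would be central does not hold: this is an early transition state.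

The motion over the saddle point adds one more figure: of the stretching of the two forming bonds in the imaginary mode, C8-C5 makes up 87%. As for the flow of charge, partner A has given up 0.10 e of charge at the transition state, and partner B has taken up 0.10 e of charge at the transition state.

Turning to the energy of the step, here the level is ωB97M-V/def2-TZVP//B3LYP-D3(BJ)/def2-SVP in the gas phase, energies are told in free energy (low modes after Grimme, 1 M) and a barrier is measured from the complex of the two partners, save where something else is named. Among the frontier orbitals, the gap from the HOMO of partner A to the LUMO of partner B at B3LYP-D3(BJ)/def2-SVP, 4.2 eV, is smaller than the gap from the HOMO of partner B to the LUMO of partner A at B3LYP-D3(BJ)/def2-SVP, 6.3 eV. Getting each partner into shape has its price, and the electronic distortion energy of partner A at B3LYP-D3(BJ)/def2-SVP in the gas phase, 15.3 kcal/mol, is larger than that of partner B, 10.4 kcal/mol. Opposite that price stands an electronic interaction energy of -21.4 kcal/mol between the two distorted partners at the transition state at B3LYP-D3(BJ)/def2-SVP in the gas phase. The ring closure as a whole comes with a -22.4 kcal/mol reaction energy at ωB97M-V/def2-TZVP//B3LYP-D3(BJ)/def2-SVP in the gas phase, in free energy (low modes after Grimme, 1 M), between the minima at the two ends of the path.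

That leaves the height of the pass. One figure is a 4.2 kcal/mol barrier at B3LYP-D3(BJ)/def2-SVP in the gas phase, in electronic energy, above the separated molecules. The climb that matters to a chemist planning this step comes out as a 15.3 kcal/mol barrier at ωB97M-V/def2-TZVP//B3LYP-D3(BJ)/def2-SVP in the gas phase, in free energy (low modes after Grimme, 1 M), above the complex of the two partners. The blind forecast of 23.0 kcal/mol for the barrier in free energy (low modes after Grimme, 1 M) above the complex of the two partners at ωB97M-V/def2-TZVP//B3LYP-D3(BJ)/def2-SVP in the gas phase came out 7.7 kcal/mol too high.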